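I start with what both paths share. The partners are the same: `[CH:9]#[N+:3][NH-:4]` and `COC(=O)C[C:1](C)=[CH2:6]`. In the three-atom chain, C9 carries one hydrogen, N3 stands in the middle with the formal plus charge, and N4 carries one hydrogen and the formal minus charge. In the alkene, C1 bears the methyl group and the side chain with the ester group, and C6 is the methylene end. Those groups stay on C1 throughout.

Each end of the chain has to bond to one alkene carbon, so a ring closes. On either path, the C1-C6 double bond drops to a single bond. C9-N3 is drawn triple on the left and double on the right. Each product has a ring of five atoms: C1, C6, C9, N3 and N4.

Now the fork. I draw one path: `[CH:9]#[N+:3][NH-:4].COC(=O)C[C:1](C)=[CH2:6]>>COC(=O)C[C@:1]1(C)[NH:4][N:3]=[CH:9][CH2:6]1`. Here C9-C6 forms and N4-C1 forms, and the substituted carbon ends up on nitrogen. I draw the other: `[CH:9]#[N+:3][NH-:4].COC(=O)C[C:1](C)=[CH2:6]>>COC(=O)C[C@:1]1(C)[CH:9]=[N:3][NH:4][CH2:6]1`. Here C9-C1 forms and N4-C6 forms, and the substituted carbon ends up on carbon. Same atoms, crossed pairing. I name the two paths by that: substituted carbon at nitrogen, substituted carbon at carbon.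

Three things are open. How far have the new bonds come at each saddle point? How high is each barrier? What differs between the two saddle points?

I fix the convention for bonds and charges. The bond orders are of Wiberg's kind, in the IAO basis and the charges are IAO charges, at B3LYP-D3(BJ)/def2-SVP.

How far have the new bonds come on the nitrogen pairing? C9-C6 stands at 27% of its change in bond order at the transition state of the substituted carbon at nitrogen path, and N4-C1 stands at 19% of its change in bond order. I ask the same of the carbon pairing. C9-C1 stands at 26% of its change in bond order at the transition state of the substituted carbon at carbon path, and N4-C6 stands at 27% of its change in bond order. Do those two bonds differ in progress? N4-C6 and C9-C1 are about equally far along at the transition state of the substituted carbon at carbon path. Where on the path do the saddle points stand? The transition state is early in both paths.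

Now the heights. The level is ωB97M-V/def2-TZVP//B3LYP-D3(BJ)/def2-SVP in the gas phase, the energies are given in electronic energy and a barrier is counted from the separated molecules, unless something else is named. Both paths start from the same two molecules. In the calculation, going from the substituted carbon at nitrogen path to the substituted carbon at carbon path raises the barrier in electronic energy above the separated molecules at ωB97M-V/def2-TZVP//B3LYP-D3(BJ)/def2-SVP in the gas phase by 2.6 kcal/mol, from 7.3 kcal/mol to 9.9 kcal/mol. The substituted carbon at nitrogen path is favoured over the substituted carbon at carbon path, of the paths computed.

I turn to the products. The reaction energy in electronic energy between the separate, relaxed molecules of the two sides at ωB97M-V/def2-TZVP//B3LYP-D3(BJ)/def2-SVP in the gas phase on the substituted carbon at nitrogen path, -70.8 kcal/mol, is lower than that on the substituted carbon at carbon path, -66.7 kcal/mol. A second pair of barriers comes next: the barrier in electronic energy above the separated molecules at B3LYP-D3(BJ)/def2-SVP in the gas phase on the substituted carbon at carbon path, 5.9 kcal/mol, is higher than that on the substituted carbon at nitrogen path, 2.9 kcal/mol.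

What differs at the two saddle points? I look at the charges on the reacting atoms, starting with the alkene carbons. The computed saddle point shows C1 with a charge of 0.05 e at the transition state of the substituted carbon at nitrogen path and C6 with a charge of -0.31 e. The other pairing has C1 with a charge of 0.01 e at the transition state of the substituted carbon at carbon path and C6 with a charge of -0.29 e. Now the chain ends. For C9, the charge on C9 at the transition state of the substituted carbon at nitrogen path, -0.13 e, is more positive than that at the transition state of the substituted carbon at carbon path, -0.17 e. For N4, the charge on N4 at the transition state of the substituted carbon at nitrogen path, -0.39 e, is more negative than that at the transition state of the substituted carbon at carbon path, -0.33 e.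

Does the charge on N4 go along with the barrier here?

In this pair the lower barrier in electronic energy above the separated molecules at ωB97M-V/def2-TZVP//B3LYP-D3(BJ)/def2-SVP in the gas phase goes with the more negative charge on N4 at the transition state.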